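In `CCO[CH2:5][C:1][N:2](C)C>>CCO/[CH:5]=[CH:1]/[N:2](C)C`, H5-C1 forms and H5-C5 breaks. The step drawn here, read from left to right, is a 1,2-shift of hydrogen in a singlet carbene. The molecule on the left, `CCO[CH2:5][C:1][N:2](C)C`, is a neutral carbene: C1 carries two single bonds, one to C5 and one to N2, and no hydrogen. N2 is an amine nitrogen bearing two methyl groups. C5 is a methylene carbon with two hydrogens, H5 and one other, and it also bears the oxygen of an ethoxy group. The molecule on the right, `CCO/[CH:5]=[CH:1]/[N:2](C)C`, is an alkene in which C5-C1 rises to a double bond. H5 passes from C5 to C1. In this product, C5 bears the ethoxy oxygen and one hydrogen, while C1 bears N2 and the former H5. The drawing places the ethoxy and dimethylamino groups trans across the double bond. The comparison is of electronic energies in the gas phase; each reaction energy is taken between the reactant and the product, each at its lowest located minimum; the geometries come from B3LYP-D3(BJ)/def2-SVP and stay the same at both levels. This step's reaction energy is -32.9 kcal/mol at M06-2X/def2-TZVP and -30.7 kcal/mol at ωB97M-V/def2-TZVP, a shift of +2.2 kcal/mol. Over 117 counted steps of this class, the median shift is +2.5 kcal/mol and eight of ten fall between +1.8 kcal/mol and +3.1 kcal/mol; this step is among those counted and lies inside that span. As to a further step of the class, add 2.5 kcal/mol to its reaction energy at M06-2X/def2-TZVP to estimate the one at ωB97M-V/def2-TZVP, with a margin of 0.7 kcal/mol (how far that span reaches from its median); what the margin covers is the shift's spread among the counted steps, not the error of either level. This step by the rule: -32.9 kcal/mol plus 2.5 kcal/mol comes to -30.4 kcal/mol, where ωB97M-V/def2-TZVP gives -30.7 kcal/mol, a gap of 0.3 kcal/mol, inside the margin.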